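`Cl[C:3]#[N+:8][N-:9]c1ccccc1.CCOC[C:5]#[CH:4]>>CCOC[c:5]1[n:9](-c2ccccc2)[n:8][c:3](Cl)[cH:4]1`

`Cl[C:3]#[N+:8][N-:9]c1ccccc1.COCC[C:5]#[CH:4]>>COCC[c:5]1[n:9](-c2ccccc2)[n:8][c:3](Cl)[cH:4]1`

The two reactions shown share their class: either one, taken from left to right as drawn, is a 1,3-dipolar cycloaddition of a nitrile imine to an alkyne.

The single change between the two structures lies in the alkyne: in the ethoxy member the methylene carbon on C5 bears an ethoxy group, and in the methoxymethyl member that methylene carbon bears a methoxymethyl group. On the left-hand side of each reaction stand two separate molecules: the nitrile imine, with chlorine on C3 and phenyl on N9, and the terminal alkyne, whose C4 carries hydrogen and whose C5 carries the ether chain. On the right-hand side stands one molecule, with a five-membered ring of C3, N8, N9, C5 and C4. For both members, the right-hand side has two bonds that the left-hand side lacks, C3-C4 and N9-C5. No bond breaks. What is gone are the triple bonds drawn between C3 and N8 and between C4 and C5, whose atoms remain neighbours through ring bonds, and the formal charges on N8 and N9. The changed group sits on no atom whose bonds change, and on no atom next to C5 in the ring. It stands one carbon off: C5 bears the methylene carbon, and that carbon bears the group, on both sides of each reaction. In the ethoxy member the ether oxygen is attached directly to that methylene carbon; in the methoxymethyl member a second methylene carbon stands between them.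

Reaction energies are ranked with their signs, the more negative being the lower, and not ranked at 1.0 kcal/mol or less apart; structures are not part of the comparison: reactants and products are those optimised at B3LYP-D3(BJ)/def2-SVP for both levels; the four reaction energies are electronic energies, computed for the gas phase; both reaction energies are defined alike: the difference between the separate, relaxed molecules of the two sides, with the left-hand side subtracted. For the reaction energy at B3LYP-D3(BJ)/def2-SVP the calculation returns -116.3 kcal/mol for the ethoxy member and -114.2 kcal/mol for the methoxymethyl member: a difference of 2.1 kcal/mol, and the ethoxy member lies lower. At ωB97M-V/def2-TZVP the reaction energy of the ethoxy member is -118.8 kcal/mol and that of the methoxymethyl member -116.9 kcal/mol; the ethoxy member's reaction energy is the lower of the two, by 1.9 kcal/mol. The methoxymethyl member's reaction energy less the ethoxy member's equals the energy of an exchange on paper, in which the methoxymethyl member's reaction runs forwards and the ethoxy member's backwards. On going from B3LYP-D3(BJ)/def2-SVP to ωB97M-V/def2-TZVP the reaction energy of the ethoxy member shifts by -2.5 kcal/mol, the one of the methoxymethyl member by -2.7 kcal/mol; the difference between the two changes by 0.2 kcal/mol, from +2.1 kcal/mol to +1.9 kcal/mol. In this class, where 114 pairs of 136 reactions are counted, a pair's difference changes by a median of 0.4 kcal/mol, against 2.5 kcal/mol for a reaction energy alone, both as sizes; in eight pairs out of ten the change is 1.1 kcal/mol or less; a lower member can be named at B3LYP-D3(BJ)/def2-SVP in 87 pairs: at ωB97M-V/def2-TZVP the same member is lower in 83, the other in none, and the call is too close in 4; this pair is part of that count. In the case of one more pair from this class, no correction is applied: the difference at B3LYP-D3(BJ)/def2-SVP is taken over at ωB97M-V/def2-TZVP, and eight times out of ten that misses by 1.1 kcal/mol or less; the ranking is kept in 83 of 87 ranked pairs; single reaction energies are shifted at least twice as much, 2.5 kcal/mol against 0.4 kcal/mol in the median; the accuracy of either level is not what these counts test. For this pair the rule is off by 0.2 kcal/mol, a miss within the 1.1 kcal/mol that covers eight pairs in ten; at B3LYP-D3(BJ)/def2-SVP as at ωB97M-V/def2-TZVP, the lower reaction energy belongs to the ethoxy member.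

How often such an estimate holds was counted on some computed cases of the class; for further cases it may hold less often.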